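Student: In `[CH2:4]=[CH:8]CN(C(=O)c1ccc(cc1)OCc1ncccc1)c1c(C)cc(F)c(-c2[nH]ccn2)[c:6]1>>c1nc([nH]c1)-c1c(cc(C)c2[c:6]1[C@H:8](CN2C(c1ccc(OCc2ccccn2)cc1)=O)[CH2:4])F`, what is the barrier, and how long is the new bond at the transition state?

Tutor: Begin with the neighbours of the reacting atoms. In the reactant, C6 is the ring carbon with the open valence. One ring neighbour of C6 carries the imidazolyl group, and the other carries the amide nitrogen. That nitrogen also bears the aroyl group and the allyl arm, whose internal carbon C8 is doubly bonded to the terminal carbon C4. A methyl group sits on the far side of the nitrogen-bearing ring carbon. Now the bonds: C8-C6 forms, and C4-C8 falls to a single bond. In the product, the unpaired electron sits on C4, outside the new ring.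

As drawn, the step is an attack of an aryl radical on an allyl group that makes a five-membered ring.

From the structures one would expect a very reactive radical, with the unpaired electron in an in-plane orbital of much s character. The forecaster reasoned that a strong sigma bond replaces a pi bond, so the addition should release much energy and an early transition state should follow. It thought the tether would cost some energy, because the arm would have to bend back towards the plane of the radical orbital. It expected that cost to lift the barrier slightly above that of an intermolecular addition. It expected the constraints of the ring to shorten the forming bond slightly.

Now the geometry. The alkene bond shows C4-C8 at 1.33 Å at the reactant end of the path. The optimised structure has C8-C6 of length 2.29 Å at the transition state, with C4-C8 at 1.35 Å in the transition state.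

The guess of 2.29 Å for C8-C6 was right to the printed digit.

The new ring shows C8-C6 of length 1.53 Å at the path's product end, with C4-C8 measuring 1.48 Å at the path's product end.

How high is the climb? Counting starts at the starting minimum, in gas-phase electronic energy. The origin of both energies and geometries is OrbMol v2, which is a neural network potential. This step has a barrier of 3.6 kcal/mol. The blind guess of 6.0 kcal/mol for the barrier lay 2.4 kcal/mol too high. Last comes a -31.3 kcal/mol reaction energy, from start to end of the path. The barrier rests on a single starting conformer. The potential was fitted to ωB97M-V in def2-TZVPD.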